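The reactant `C[C@H]1C(=O)C=C1c1ccccc1` is a four-membered ring that holds a carbonyl group, a carbon-carbon double bond, a methyl group and a phenyl group. Its partner in this pair, `C[C@@H]1C(=O)C=C1c1c(F)c(F)c(F)c(F)c1F`, has the same ring and carries a pentafluorophenyl group in place of the phenyl group. The labelled reaction of the phenyl member is `C[C@H:7]1[C:1](=O)[CH:6]=[C:9]1c1ccccc1>>C/[CH:7]=[C:9](/c1ccccc1)[CH:6]=[C:1]=O`. Here C1 is the carbonyl carbon, C7 bears the methyl group, C6 bears one hydrogen and C9 bears the aryl group. In both members C1-C7 breaks, C1-C6 rises to a double bond, C9-C7 rises to a double bond and C6-C9 drops to a single bond. The one group that differs stands on C9. C9 is bonded to C7, one end of the breaking bond.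

The forecaster reasoned that the electrons of C1-C7 would flow into the growing ketene system and that C9 would become electron poor at the transition state. A group on C9 that can donate should help the transition state, and a group that withdraws density should do the opposite. The phenyl ring was thought to be a mild pi donor that would lie coplanar with the growing pi system. The forecaster expected the pentafluorophenyl group to pull density from that same carbon. Its ortho fluorines should also twist it out of plane and weaken any conjugation. The forecaster concluded that the phenyl member would have the lower barrier, and it guessed a size for the gap.

The level is ωB97M-V/def2-TZVP//B3LYP-D3(BJ)/def2-SVP in the gas phase and the energies are given in electronic energy, unless something else is named; a barrier is counted from the reactant at its lowest located minimum. On the order of the two members, the blind forecast that the phenyl member would have the lower barrier holds: the barrier in electronic energy above the reactant at its lowest located minimum at ωB97M-V/def2-TZVP//B3LYP-D3(BJ)/def2-SVP in the gas phase for the phenyl member, 31.4 kcal/mol, is lower than that for the pentafluorophenyl member, 33.7 kcal/mol. As for the size of the difference, the blind forecast of 1.5 kcal/mol for the gap by which the phenyl member would lie below the other, both barriers taken in electronic energy above the reactant at its lowest located minimum at ωB97M-V/def2-TZVP//B3LYP-D3(BJ)/def2-SVP in the gas phase, came out 0.8 kcal/mol too small, which counts as a hit. Across the pair, the barrier in electronic energy above the reactant at its lowest located minimum at ωB97M-V/def2-TZVP//B3LYP-D3(BJ)/def2-SVP in the gas phase of the phenyl member lies 2.3 kcal/mol below that of the pentafluorophenyl member.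

The transition states come next, and the bond to ask about is C1-C7, the one bond that the drawing breaks. The bond orders are of Wiberg's kind, in the IAO basis, at B3LYP-D3(BJ)/def2-SVP. For this breaking bond, the two members are about the same in the C1-C7 distance and the share of its change in bond order that C1-C7 has made, all at the transition state. The step ends at the open chain `C/C=C(\C=C=O)c1ccccc1` for the phenyl member and `C/C=C(\C=C=O)c1c(F)c(F)c(F)c(F)c1F` for the pentafluorophenyl member, each with a ketene end. On the energy between the two ends, the reaction energy in electronic energy between the separate, relaxed molecules of the two sides at ωB97M-V/def2-TZVP//B3LYP-D3(BJ)/def2-SVP in the gas phase for the pentafluorophenyl member, 1.3 kcal/mol, and that for the phenyl member, 1.8 kcal/mol, are about the same. Last comes the level of the geometries, where the barrier in electronic energy above the reactant at its lowest located minimum at B3LYP-D3(BJ)/def2-SVP in the gas phase for the phenyl member, 28.5 kcal/mol, is lower than that for the pentafluorophenyl member, 30.7 kcal/mol.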